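Let us begin at the reactant end of the path, with this reaction on the board: `C[C:6]#[N+:1][N-:4]/[C:7](C)=[N:9]/C#N>>C[c:6]1[n:1][n:4][c:7](C)[n:9]1C#N`. We read the left side atom by atom. C6 carries a methyl group and a triple bond to N1. N1 bears the formal positive charge and is joined to N4, which bears the formal negative charge. N4 is joined to C7, and C7 carries the second methyl group and a double bond to N9. N9 carries the cyano group. The atoms C6, N1, N4, C7 and N9 form an open chain, with C6 and N9 at its ends.

Now we read the right side. The product has a five-membered ring. Its atoms are C6, N1, N4, C7 and N9, and the cyano group stays on N9. The formal charges on N1 and N4 are gone. The step drawn here, read from left to right, is a ring closure of an N-imidoyl nitrile imine to a 4H-1,2,4-triazole.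

One new bond is drawn, C6-N9, and it closes the ring. In the ring as drawn, N4-C7 gains double-bond character and C7-N9 drops to a single bond. We also keep an eye on C6-N1, which is drawn triple on the left and drops to a double bond in the ring.

Let us agree on our terms before we walk along the path. For all that comes, the level is B3LYP-D3(BJ)/def2-SVP in the gas phase, the energies are given in electronic energy and a barrier is counted from the minimum at the reactant end of the path, unless something else is named. Charges are IAO charges and bond orders are Wiberg bond orders in the IAO basis.

Our opening question concerns the saddle point. Where does the transition state lie? The transition state comes at 19% of the stretch of the path in which the bonds change. We turn to C6-N9, the bond that closes the ring, and the point at 19% of the stretch of the path in which the bonds change has an electronic energy at B3LYP-D3(BJ)/def2-SVP in the gas phase of 6.4 kcal/mol above the minimum at the reactant end of the path, with 2.38 Å for C6-N9 (bond order 0.18).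

How high is the climb? The calculation gives a 6.4 kcal/mol barrier at B3LYP-D3(BJ)/def2-SVP in the gas phase, in electronic energy, above the minimum at the reactant end of the path. Beside it stands a 5.0 kcal/mol barrier at ωB97M-V/def2-TZVP//B3LYP-D3(BJ)/def2-SVP in the gas phase, in electronic energy, above the minimum at the reactant end of the path.

At the transition state, how far has C6-N9 come in its bond order? At the transition state the forming bond stands at 13% of its change in bond order; under 40% counts as early and over 60% as late, so it is early; the per cent of the stretch measures something else, the place on the way.

And where on the path does C6-N9 pass the midpoint of its change? C6-N9 reaches half of its change at 58% of the stretch of the path in which the bonds change.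

We stay with C6-N9 as we go on along the path: the point at 98% of the stretch of the path in which the bonds change has an electronic energy at B3LYP-D3(BJ)/def2-SVP in the gas phase of 25.1 kcal/mol below the minimum at the reactant end of the path, with 1.51 Å for C6-N9 (bond order 1.02). From the point at 98% of that stretch the energy has 11.7 kcal/mol yet to fall to the minimum at the product end of the path. The step as a whole has a -36.8 kcal/mol reaction energy at B3LYP-D3(BJ)/def2-SVP in the gas phase, in electronic energy, between the minima at the two ends of the path.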